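Question: for the step `C1CC1[N+:3](=[CH2:7])[O-:5].CCC[C:8]#[C:4]C>>CCC[C:8]1=[C:4](C)[O:5][N:3](C2CC2)[CH2:7]1`, how high is the barrier at each level of theory when the structures stay those of one optimisation?

Two bonds form, C7-C8 and O5-C4. C7-N3, drawn double in `[CH2:7]=[N+:3]([O-:5])C1CC1`, drops to a single bond, and C8-C4, drawn triple in `C[C:4]#[C:8]CCC`, stands double in `CCC[C:8]1=[C:4](C)[O:5][N:3](C2CC2)[CH2:7]1`. None of the drawn links between atoms is lost. The five-membered ring of the product contains C7, C8, C4, O5 and N3, with the cyclopropyl ring on N3, the methyl group on C4 and the propyl chain on C8. As drawn, from left to right, this step is a 1,3-dipolar cycloaddition of a nitrone to an alkyne. At the saddle point the reacting atoms form a ring of five atoms.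

The geometries come from B3LYP-D3(BJ)/def2-SVP: the saddle point and the minima on both sides were optimised there, and every other level is a single point on those geometries. Three questions stand open. What barrier does each level give? What reaction energy does each level give? How far does each barrier stand from that of the geometry's own level?

The setting, unless another is named: electronic energy, B3LYP-D3(BJ)/def2-SVP, the gas phase, with a barrier measured from the separated molecules. The reference is the geometry's own level, where the step has a 10.9 kcal/mol barrier above the separated molecules, in electronic energy at B3LYP-D3(BJ)/def2-SVP in the gas phase. A second basis set, with the functional unchanged, brings a 10.3 kcal/mol barrier above the separated molecules, in electronic energy at B3LYP-D3(BJ)/6-31G(d)//B3LYP-D3(BJ)/def2-SVP in the gas phase. The next functional comes with three basis sets, and the step has a 13.5 kcal/mol barrier above the separated molecules, in electronic energy at ωB97X-D/def2-SVP//B3LYP-D3(BJ)/def2-SVP in the gas phase. Its second basis set brings a 16.0 kcal/mol barrier above the separated molecules, in electronic energy at ωB97X-D/6-311+G(d,p)//B3LYP-D3(BJ)/def2-SVP in the gas phase. Its third basis set brings a 17.4 kcal/mol barrier above the separated molecules, in electronic energy at ωB97X-D/def2-TZVP//B3LYP-D3(BJ)/def2-SVP in the gas phase. The last functional, with one basis set, brings a 15.6 kcal/mol barrier above the separated molecules, in electronic energy at M06-2X/6-311+G(d,p)//B3LYP-D3(BJ)/def2-SVP in the gas phase.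

Now the reaction energies, in the same order of levels. The geometry's own level has a reaction energy of -48.7 kcal/mol between the separate, relaxed molecules of the two sides, in electronic energy at B3LYP-D3(BJ)/def2-SVP in the gas phase. Its functional with the second basis set has a reaction energy of -50.6 kcal/mol between the separate, relaxed molecules of the two sides, in electronic energy at B3LYP-D3(BJ)/6-31G(d)//B3LYP-D3(BJ)/def2-SVP in the gas phase. The next functional has, for its three basis sets in turn, a reaction energy of -54.6 kcal/mol between the separate, relaxed molecules of the two sides, in electronic energy at ωB97X-D/def2-SVP//B3LYP-D3(BJ)/def2-SVP in the gas phase, then a reaction energy of -49.4 kcal/mol between the separate, relaxed molecules of the two sides, in electronic energy at ωB97X-D/6-311+G(d,p)//B3LYP-D3(BJ)/def2-SVP in the gas phase. The third of these basis sets has a reaction energy of -48.6 kcal/mol between the separate, relaxed molecules of the two sides, in electronic energy at ωB97X-D/def2-TZVP//B3LYP-D3(BJ)/def2-SVP in the gas phase. The last functional has a reaction energy of -48.7 kcal/mol between the separate, relaxed molecules of the two sides, in electronic energy at M06-2X/6-311+G(d,p)//B3LYP-D3(BJ)/def2-SVP in the gas phase.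

That leaves each barrier set against the geometry's own level, in the same order again. Within the functional of the geometry, going from B3LYP-D3(BJ)/def2-SVP to B3LYP-D3(BJ)/6-31G(d)//B3LYP-D3(BJ)/def2-SVP, in electronic energy in the gas phase, moves the barrier, counted from the separated molecules, by 0.6 kcal/mol: the two values count as about the same. For the next functional and its opening basis set, going from B3LYP-D3(BJ)/def2-SVP to ωB97X-D/def2-SVP//B3LYP-D3(BJ)/def2-SVP, in electronic energy in the gas phase, raises the barrier, counted from the separated molecules, by 2.6 kcal/mol. For its second basis set, going from B3LYP-D3(BJ)/def2-SVP to ωB97X-D/6-311+G(d,p)//B3LYP-D3(BJ)/def2-SVP, in electronic energy in the gas phase, raises the barrier, counted from the separated molecules, by 5.1 kcal/mol. For its third, going from B3LYP-D3(BJ)/def2-SVP to ωB97X-D/def2-TZVP//B3LYP-D3(BJ)/def2-SVP, in electronic energy in the gas phase, raises the barrier, counted from the separated molecules, by 6.5 kcal/mol. For the last functional, going from B3LYP-D3(BJ)/def2-SVP to M06-2X/6-311+G(d,p)//B3LYP-D3(BJ)/def2-SVP, in electronic energy in the gas phase, raises the barrier, counted from the separated molecules, by 4.7 kcal/mol.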